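Take this step as drawn, and look at which groups sit on its reacting atoms: `C[C:1](C)=[C:6]=O.CC[C:7]#[C:4]C>>CC[C:7]1=[C:4](C)[C:6](=O)[C:1]1(C)C`. As drawn, from left to right, this step is a [2+2] cycloaddition of a ketene with an alkyne to a cyclobutenone.

What do you have on the left? The ketene is a chain of three atoms, C1, C6 and oxygen, joined by two double bonds. C1 carries two methyl groups, while C6 carries only its oxygen beside C1. The alkyne has two different ends: C7 carries an ethyl group, C4 carries a methyl group, and a triple bond joins the two. What do you have on the right? One molecule, with a four-membered ring made of C1, C7, C4 and C6. Which bonds are new? C1-C7 forms, between the ketene carbon with the two methyl groups and the alkyne carbon with the ethyl group. C6-C4 forms as well, between the carbon that bears the oxygen and the alkyne carbon with the methyl group. Which bonds are gone? No bond breaks as drawn: C1-C6 drops to a single bond, and C4-C7, triple on the left, stands double on the right. And C1 on the right? It has four carbon neighbours: two methyl carbons, C6 and C7.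

By reaction energy is meant the difference between the separate, relaxed molecules of the two sides; the comparison is of electronic energies in the gas phase; one set of geometries, optimised at B3LYP-D3(BJ)/def2-SVP, serves both levels. This step's reaction energy reads -39.7 kcal/mol at M06-2X/def2-TZVP and -44.5 kcal/mol at ωB97M-V/def2-TZVP; that is a shift of -4.8 kcal/mol. For this class (76 counted steps), the same change of level shifts the reaction energy by -3.7 kcal/mol in the median, by -4.7 kcal/mol to -2.7 kcal/mol in eight of ten; among those counted, this step lies under that span. As to a further step of the class, the reaction energy at ωB97M-V/def2-TZVP is estimated as the one at M06-2X/def2-TZVP less 3.7 kcal/mol, allowing 1.0 kcal/mol, that span's farthest reach from its median; the margin tells how well the one level can stand in for the other in this class, not how accurate either is. Worked on this step, -39.7 kcal/mol less 3.7 kcal/mol makes -43.4 kcal/mol; the value computed at ωB97M-V/def2-TZVP is -44.5 kcal/mol, 1.1 kcal/mol away, outside the margin.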